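`O=[S@@:1]1[O:7][CH2:8][CH:6]=[CH:3][C@@H:4]1c1ccccc1F`

What sits at the reacting atoms? C4 bears an aryl ring with a fluorine next to its point of attachment, and C4 is bonded to S1. S1 carries a doubly bonded oxygen and is bonded to O7. O7 is bonded to the methylene carbon C8, C8 to C6, and C6 is double-bonded to C3, which is bonded to C4. These six atoms form the ring. The step as drawn is `O=[S@@:1]1[O:7][CH2:8][CH:6]=[CH:3][C@@H:4]1c1ccccc1F>>O=[S:1]=[O:7].Fc1ccccc1/[CH:4]=[CH:3]/[CH:6]=[CH2:8]`.

The step drawn here, read from left to right, is a retro-hetero-Diels-Alder loss of sulfur dioxide from a sultine to a diene.

What has to change? C4-S1 and C8-O7 break. C3-C6 drops to a single bond, C4-C3 rises to a double bond, C6-C8 rises to a double bond, and O7-S1 rises to a double bond. The transition state is endo, and the reacting atoms form a ring of six atoms.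

What could be guessed from the structures alone? The forecaster pictured one pericyclic event for all of these changes. The forecaster reasoned that the aryl ring should conjugate with C4 as C4-S1 lengthens. It reasoned that this should bring the barrier somewhat below that of the unsubstituted parent. The forecaster argued that the strong sulfur-oxygen double bonds and the conjugated aryl diene should outweigh the weak sigma bonds lost. The reaction energy should then come out downhill.

A number needs a convention, and here the level is ωB97M-V/def2-TZVP//B3LYP-D3(BJ)/def2-SVP in the gas phase and the energies are given in electronic energy, unless something else is named; a barrier is counted from the reactant at its lowest located minimum. How high is the climb? The calculation finds a barrier in electronic energy above the reactant at its lowest located minimum at ωB97M-V/def2-TZVP//B3LYP-D3(BJ)/def2-SVP in the gas phase that comes to 23.8 kcal/mol. The blind forecast of 26.0 kcal/mol for the barrier in electronic energy above the reactant at its lowest located minimum at ωB97M-V/def2-TZVP//B3LYP-D3(BJ)/def2-SVP in the gas phase was 2.2 kcal/mol too high.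

Is that the only figure a careful reader needs? Adding the vibrational ground state gives a barrier in electronic energy with zero-point energy above the reactant at its lowest located minimum at ωB97M-V/def2-TZVP//B3LYP-D3(BJ)/def2-SVP in the gas phase that comes to 22.0 kcal/mol. The enthalpy of activation is the enthalpy difference between the saddle point and the reactant. For this quantity the calculation holds a barrier in enthalpy above the reactant at its lowest located minimum at ωB97M-V/def2-TZVP//B3LYP-D3(BJ)/def2-SVP in the gas phase that comes to 22.2 kcal/mol. Free energy comes next, with a barrier in free energy (harmonic, 1 atm) above the reactant at its lowest located minimum at ωB97M-V/def2-TZVP//B3LYP-D3(BJ)/def2-SVP in the gas phase that comes to 21.6 kcal/mol. Treating the low modes separately brings a barrier in free energy (low modes after Grimme, 1 atm) above the reactant at its lowest located minimum at ωB97M-V/def2-TZVP//B3LYP-D3(BJ)/def2-SVP in the gas phase that comes to 21.6 kcal/mol. Changing the standard state as well brings a barrier in free energy (low modes after Grimme, 1 M) above the reactant at its lowest located minimum at ωB97M-V/def2-TZVP//B3LYP-D3(BJ)/def2-SVP in the gas phase that comes to 21.6 kcal/mol.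

And what depends on the method, with the geometries kept? Side by side, the barrier in electronic energy above the reactant at its lowest located minimum in the gas phase, always with the saddle point and the minima on both sides as optimised at B3LYP-D3(BJ)/def2-SVP, comes to 18.3 kcal/mol at B3LYP-D3(BJ)/def2-SVP, 13.6 kcal/mol at B3LYP-D3(BJ)/def2-TZVP, 23.6 kcal/mol at M06-2X/def2-TZVP, 23.8 kcal/mol at PBE0-D3(BJ)/def2-SVP and 23.8 kcal/mol at ωB97M-V/def2-TZVP. Taken one at a time, in electronic energy in the gas phase, the change from B3LYP-D3(BJ)/def2-SVP to B3LYP-D3(BJ)/def2-TZVP//B3LYP-D3(BJ)/def2-SVP lowers the barrier, counted from the reactant at its lowest located minimum, by 4.7 kcal/mol. Next, in electronic energy in the gas phase, the change from B3LYP-D3(BJ)/def2-SVP to M06-2X/def2-TZVP//B3LYP-D3(BJ)/def2-SVP raises the barrier, counted from the reactant at its lowest located minimum, by 5.3 kcal/mol. Then in electronic energy in the gas phase, the change from B3LYP-D3(BJ)/def2-SVP to PBE0-D3(BJ)/def2-SVP//B3LYP-D3(BJ)/def2-SVP raises the barrier, counted from the reactant at its lowest located minimum, by 5.5 kcal/mol.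

Where does the step lead? The path closes with a 4.2 kcal/mol reaction energy in electronic energy between the minima at the two ends of the path at ωB97M-V/def2-TZVP//B3LYP-D3(BJ)/def2-SVP in the gas phase. The same two ends show a 6.2 kcal/mol reaction energy in electronic energy between the minima at the two ends of the path at B3LYP-D3(BJ)/def2-SVP in the gas phase. The products, once apart, show a 6.7 kcal/mol reaction energy in electronic energy between the separate, relaxed molecules of the two sides at ωB97M-V/def2-TZVP//B3LYP-D3(BJ)/def2-SVP in the gas phase. The blind forecast of -6.0 kcal/mol for the reaction energy in electronic energy between the separate, relaxed molecules of the two sides at ωB97M-V/def2-TZVP//B3LYP-D3(BJ)/def2-SVP in the gas phase was 12.7 kcal/mol too low.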